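`COC(=O)[C:7]1=[C:9](C(F)F)[C@H:2]2O[C@@H:8]1[CH:6]=[CH:3]2`

Question: how high is the barrier of the step below, and which number stands for it in each kind of energy?

C7 carries the ester group and C9 the difluoromethyl group, and these two carbons share a double bond. C9 is bonded to the bridgehead C2 and C7 to the bridgehead C8. Both bridgeheads hold the ring oxygen, and C3 and C6 share the other double bond. The step as drawn is `COC(=O)[C:7]1=[C:9](C(F)F)[C@H:2]2O[C@@H:8]1[CH:6]=[CH:3]2>>COC(=O)[C:7]#[C:9]C(F)F.o1[cH:2][cH:3][cH:6][cH:8]1`.

As drawn, from left to right, this step is a retro-Diels-Alder loss of an alkyne from a 7-oxanorbornadiene to a furan.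

Two bonds break, C2-C9 and C8-C7, leaving a triple bond between C7 and C9 and a furan ring. The forecaster reasoned that the ester and the difluoromethyl group would ease the barrier by stabilizing the partial charges developing at the transition state. The forecaster expected the step to run downhill, since relief of the bicyclic framework and the formation of furan would outweigh the cost of forming the alkyne.

Now to the calculation. For all that comes next, unless the sentence names something else, read every energy as electronic energy at ωB97M-V/def2-TZVP on geometries from B3LYP-D3(BJ)/def2-SVP in the gas phase and every barrier as measured from the minimum at the reactant end of the path. The bare electronic energy of the saddle point gives a barrier of 41.8 kcal/mol at ωB97M-V/def2-TZVP//B3LYP-D3(BJ)/def2-SVP in the gas phase, in electronic energy, above the minimum at the reactant end of the path.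

The blind forecast of 28.0 kcal/mol for the barrier in electronic energy above the minimum at the reactant end of the path at ωB97M-V/def2-TZVP//B3LYP-D3(BJ)/def2-SVP in the gas phase was 13.8 kcal/mol too low.

Zero-point energy comes first among the corrections, with a barrier of 39.4 kcal/mol at ωB97M-V/def2-TZVP//B3LYP-D3(BJ)/def2-SVP in the gas phase, in electronic energy with zero-point energy, above the minimum at the reactant end of the path. Enthalpy is next, and the step has a barrier of 40.0 kcal/mol at ωB97M-V/def2-TZVP//B3LYP-D3(BJ)/def2-SVP in the gas phase, in enthalpy, above the minimum at the reactant end of the path. The harmonic free energy gives a barrier of 38.3 kcal/mol at ωB97M-V/def2-TZVP//B3LYP-D3(BJ)/def2-SVP in the gas phase, in free energy (harmonic, 1 atm), above the minimum at the reactant end of the path. Treating the low modes after Grimme gives a barrier of 38.6 kcal/mol at ωB97M-V/def2-TZVP//B3LYP-D3(BJ)/def2-SVP in the gas phase, in free energy (low modes after Grimme, 1 atm), above the minimum at the reactant end of the path.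

A standard state is the reference at which a free energy is quoted: for a dissolved species it is a fixed concentration, for a gas a fixed pressure. On the concentration scale, the harmonic treatment gives a barrier of 38.3 kcal/mol at ωB97M-V/def2-TZVP//B3LYP-D3(BJ)/def2-SVP in the gas phase, in free energy (harmonic, 1 M), above the minimum at the reactant end of the path. The low-mode treatment on that scale gives a barrier of 38.6 kcal/mol at ωB97M-V/def2-TZVP//B3LYP-D3(BJ)/def2-SVP in the gas phase, in free energy (low modes after Grimme, 1 M), above the minimum at the reactant end of the path.

What remains is where the step leads. The geometry level gives a 17.1 kcal/mol reaction energy at B3LYP-D3(BJ)/def2-SVP in the gas phase, in electronic energy, between the minima at the two ends of the path. The step ends on a 21.7 kcal/mol reaction energy at ωB97M-V/def2-TZVP//B3LYP-D3(BJ)/def2-SVP in the gas phase, in electronic energy, between the minima at the two ends of the path. The blind forecast of -8.0 kcal/mol for the reaction energy in electronic energy between the minima at the two ends of the path at ωB97M-V/def2-TZVP//B3LYP-D3(BJ)/def2-SVP in the gas phase was 29.7 kcal/mol too low.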